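Look first at what is drawn, because most of the problem is already there. The diene is `CC[C:7]([CH:2]=[CH2:8])=[CH2:6]`. C7 carries the ethyl group and is double-bonded to C6, and its single bond leads to C2, which is double-bonded to C8. The partner is the divinyl ketone `C=CC(=O)[CH:9]=[CH2:4]`. C9 sits directly on the carbonyl carbon, and C4 is the methylene end of that same vinyl arm. The other vinyl arm simply rides along.

What can these two molecules do? Each end of the diene can meet either end of the arm, which leaves two ways to pair the atoms. In the meta pairing, drawn in full as `CC[C:7]([CH:2]=[CH2:8])=[CH2:6].C=CC(=O)[CH:9]=[CH2:4]>>C=CC(=O)[C@H:9]1[CH2:6][C:7](CC)=[CH:2][CH2:8][CH2:4]1`, C8-C4 and C6-C9 form, and the product is `C=CC(=O)[C@@H:9]1[CH2:4][CH2:8][CH:2]=[C:7](CC)[CH2:6]1`. In the para pairing, C6-C4 and C8-C9 form, and the product is `C=CC(=O)[C@@H:9]1[CH2:8][CH:2]=[C:7](CC)[CH2:6][CH2:4]1`. Each product holds a new ring of six atoms. In both pairings C2-C7 rises to a double bond, while C8-C2, C7-C6 and C4-C9 each drop to a single bond. Each pairing also comes in two shapes, exo and endo, and this gives four named paths: exo meta, exo para, endo para and endo meta.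

What should you look for, then? The forecaster reasoned that the ethyl group would push the largest coefficient of the diene's highest occupied orbital onto C6. It reasoned that the carbonyl would give C4 the largest coefficient in the empty orbital. The forecaster expected that the para paths would match these two coefficients, and it thought the meta paths would be mismatched. Both meta transition states were expected to lie above both para ones. Within each pairing, endo was expected to lie a little below exo, because the carbonyl would gain an overlap with the diene's internal carbons. That endo and exo gap should be smaller than the para and meta gap.

What follows is electronic energy at ωB97M-V/def2-TZVP on geometries from B3LYP-D3(BJ)/def2-SVP in the gas phase, with each barrier counted from the separated molecules, wherever nothing else is named. The blind forecast that the barriers would rise in the order the endo para path, the exo para path, the endo meta path and the exo meta path does not hold: in rising order of the barrier in electronic energy above the separated molecules at ωB97M-V/def2-TZVP//B3LYP-D3(BJ)/def2-SVP in the gas phase: the endo meta path, 13.6 kcal/mol, and the endo para path, 13.7 kcal/mol, about the same; the exo para path, 15.2 kcal/mol, and the exo meta path, 15.6 kcal/mol, about the same.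

Put the two endo paths side by side. The barrier in electronic energy above the separated molecules at ωB97M-V/def2-TZVP//B3LYP-D3(BJ)/def2-SVP in the gas phase of the endo para path and that of the endo meta path lie 0.1 kcal/mol apart, which counts as about the same. The endo meta path and the endo para path lie too close to name a winner.

How do the exo paths stand against the endo meta path? The barrier in electronic energy above the separated molecules at ωB97M-V/def2-TZVP//B3LYP-D3(BJ)/def2-SVP in the gas phase of the exo meta path lies 2.0 kcal/mol above that of the endo meta path. The barrier in electronic energy above the separated molecules at ωB97M-V/def2-TZVP//B3LYP-D3(BJ)/def2-SVP in the gas phase of the exo para path lies 1.6 kcal/mol above that of the endo meta path. The four barriers cover a range of 2.0 kcal/mol between the lowest and the highest value of the barrier in electronic energy above the separated molecules at ωB97M-V/def2-TZVP//B3LYP-D3(BJ)/def2-SVP in the gas phase in the series.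

Now open up the saddle points themselves. By bond order is meant the Wiberg bond order in the IAO basis, at B3LYP-D3(BJ)/def2-SVP. Start with the exo meta path, where C6-C9 at the transition state of the exo meta path, 2.53 Å, is longer than C8-C4, 2.07 Å. C8-C4 is further along than C6-C9 at the transition state of the exo meta path. This saddle point has a synchronicity of 0.70 at the transition state of the exo meta path, and on average the two forming bonds stand at 35% of their change in bond order at the transition state of the exo meta path.

Next comes the exo para path, where C6-C4 at the transition state of the exo para path, 2.05 Å, is shorter than C8-C9, 2.58 Å. C6-C4 is further along than C8-C9 at the transition state of the exo para path. Here you find a synchronicity of 0.66 at the transition state of the exo para path, and on average the two forming bonds stand at 34% of their change in bond order at the transition state of the exo para path.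

What does the endo para path look like? C6-C4 at the transition state of the endo para path, 2.09 Å, is shorter than C8-C9, 2.59 Å, and at the transition state of the endo para path, C8-C9 is less advanced than C6-C4. The calculation has a synchronicity of 0.62 at the transition state of the endo para path here, and on average the two forming bonds stand at 32% of their change in bond order at the transition state of the endo para path.

Then take the endo meta path. C8-C4 at the transition state of the endo meta path, 2.04 Å, is shorter than C6-C9, 2.57 Å, and at the transition state of the endo meta path, C6-C9 is less advanced than C8-C4. That structure carries a synchronicity of 0.62 at the transition state of the endo meta path, and on average the two forming bonds stand at 35% of their change in bond order at the transition state of the endo meta path.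

Where on the path do these saddle points stand? The transition state is early in all four paths.

And what of the product side? In rising order of the reaction energy in electronic energy between the separate, relaxed molecules of the two sides at ωB97M-V/def2-TZVP//B3LYP-D3(BJ)/def2-SVP in the gas phase: the endo meta path, -47.1 kcal/mol, and the endo para path, -47.1 kcal/mol, and the exo meta path, -47.1 kcal/mol, and the exo para path, -47.1 kcal/mol, about the same.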